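Read as drawn, the two partners are `C[C:2](N)=[O:7]` and `[H]/[N:9]=[CH:5]\N`. In the amide, C2 carries a methyl group and an amino group and is doubly bonded to O7. In the second molecule, C5 carries an amino group and one hydrogen, and is doubly bonded to N9, which itself bears a hydrogen. The product `C[C:2]1(N)[O:7][NH:9][CH:5]1N` is a ring of four atoms in which all these groups remain where they were.

The changes can be read directly from the drawings. C2-C5 forms and O7-N9 forms. C2-O7 drops to a single bond, and C5-N9 drops to a single bond. At the saddle point the reacting atoms C2, O7, N9 and C5 form a ring of four atoms. The saddle point and the minima on both sides were optimised at B3LYP-D3(BJ)/def2-SVP, and every other level treated below is a single point on those structures.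

What remains open is a matter of energy. How high does the saddle point lie above the two molecules? How does the answer differ between the levels applied to this one case? As a convention for what comes next, barriers are counted from the separated molecules; unless something else is named they are given in electronic energy, in the gas phase, at B3LYP-D3(BJ)/def2-SVP.

On the barriers themselves, with the saddle point and the minima on both sides kept as optimised at B3LYP-D3(BJ)/def2-SVP, the barrier in electronic energy above the separated molecules in the gas phase comes to 92.2 kcal/mol at B3LYP-D3(BJ)/def2-SVP, 99.0 kcal/mol at M06-2X/def2-TZVP and 95.8 kcal/mol at ωB97M-V/def2-TZVP.

The differences against the geometry's own level are taken in the same order. For the first of the two single-point levels, set against B3LYP-D3(BJ)/def2-SVP, M06-2X/def2-TZVP//B3LYP-D3(BJ)/def2-SVP raises the barrier, counted from the separated molecules, by 6.8 kcal/mol, both in electronic energy in the gas phase. For the second, set against B3LYP-D3(BJ)/def2-SVP, ωB97M-V/def2-TZVP//B3LYP-D3(BJ)/def2-SVP raises the barrier, counted from the separated molecules, by 3.7 kcal/mol, both in electronic energy in the gas phase.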